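What actually happens along the path when these two molecules join into one ring, and how high is the climb?

Let's take it slowly, starting with the ring of five atoms in which the bonds change, as they stand in `CC(=O)/[CH:6]=[N+:7](/C)[O-:2].CCC[CH:4]=[CH2:8]>>CCC[C@H:4]1[O:2][N:7](C)[C@@H:6](C(C)=O)[CH2:8]1`. Three of those atoms, O2, N7 and C6, belong to one molecule, and the other two, C8 and C4, belong to the other. Walk round that ring and you pass O2, N7, C6, C8 and C4, and then arrive back at O2.

The step drawn here, read from left to right, is a 1,3-dipolar cycloaddition of a nitrone to an alkene.

Here are the two molecules on their own. In `CC(=O)/[CH:6]=[N+:7](/C)[O-:2]`, C6 is doubly bonded to N7, N7 carries a positive formal charge and a methyl group, O2 on N7 carries a negative formal charge, and C6 bears an acetyl group. In `CCC[CH:4]=[CH2:8]`, C4 is doubly bonded to C8, C4 bears a propyl group, and C8 is a methylene end.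

Now set these beside the product, `CCC[C@H:4]1[O:2][N:7](C)[C@@H:6](C(C)=O)[CH2:8]1`. Two bonds form: C6-C8 and O2-C4. C6-N7 drops to a single bond. C8-C4 drops to a single bond. The formal charges are gone from N7 and O2, and the ring carries the acetyl group on C6, the methyl group on N7 and the propyl group on C4. The transition state of this path is exo, with the propyl group as the reference group, and the carbonyl group on C6 is s-trans.

Two conventions come into play for the numbers. For the energies, energies are given in electronic energy at B3LYP-D3(BJ)/def2-SVP in the gas phase and a barrier is counted from the complex of the two partners, unless something else is named. For the bonds, bond orders are Wiberg bond orders in the IAO basis and charges are IAO charges.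

Where do C6-C8 and O2-C4 stand on the way to the transition state? In the calculation, the point at 24% of the stretch of the path in which the bonds change has an electronic energy at B3LYP-D3(BJ)/def2-SVP in the gas phase of 9.5 kcal/mol above the complex of the two partners, with 2.49 Å for C6-C8 (bond order 0.13), 2.34 Å for O2-C4 (0.13).

Where does the transition state lie? Computed along the path, the transition state is reached at 49% of the stretch of the path in which the bonds change.

How high is it? The calculation gives a barrier of 13.8 kcal/mol in electronic energy above the complex of the two partners at B3LYP-D3(BJ)/def2-SVP in the gas phase. Beside it stands a barrier of 16.4 kcal/mol in electronic energy above the complex of the two partners at ωB97M-V/def2-TZVP//B3LYP-D3(BJ)/def2-SVP in the gas phase.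

Is this transition state early or late? Early or late is judged here by the bond orders: on average the two forming bonds have come 38% of their way at the transition state (early under 40%, late over 60%), which makes it early; the place on the way, in per cent of the stretch, is a second measure. Along the path the bonds change in one stage.

How do C6-C8 and O2-C4 stand on the far side of the transition state? In the computed path, the point at 76% of the stretch of the path in which the bonds change has an electronic energy at B3LYP-D3(BJ)/def2-SVP in the gas phase of 3.0 kcal/mol above the complex of the two partners, with 1.81 Å for C6-C8 (bond order 0.78), 1.85 Å for O2-C4 (0.66). At 76% of that stretch the path is not yet at its end: the energy there lies 26.5 kcal/mol above the minimum at the product end of the path. For the whole step, the calculation finds a reaction energy of -23.5 kcal/mol in electronic energy between the minima at the two ends of the path at B3LYP-D3(BJ)/def2-SVP in the gas phase.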